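How high is the barrier of this step, and how much does the number depend on the level of theory?

In `C[C:5](=[O:6])[C:9](c1cccnc1)=[C:4]=[O:10].C[C:3]#[CH:1]>>C[c:5]1[o:6][cH:1][c:3](C)[c:4](=[O:10])[c:9]1-c1cccnc1` two bonds have to be made, O6-C1 and C4-C3. Nothing in the drawing breaks outright: the remaining changes are changes of bond order. Look at the left side. In `C[C:5](=[O:6])[C:9](=[C:4]=[O:10])c1cccnc1` the atom C9 carries the pyridine ring, the carbonyl carbon C5 with its oxygen O6 and its methyl group, and the cumulated chain that runs on to C4 and O10. In `[CH:1]#[C:3]C` the triple bond joins C1, which bears a hydrogen, to C3, which bears the methyl group. O6 binds C1, and C4 binds C3. Count the atoms of the new ring in `C[c:5]1[o:6][cH:1][c:3](C)[c:4](=[O:10])[c:9]1-c1cccnc1`: O6, C1, C3, C4, C9 and C5, six in all. The bonds inside that chain change as well. O6-C5 drops to a single bond, C9-C4 drops to a single bond, and C5-C9 rises to a double bond. C1-C3 goes from a triple bond to a double bond. The methyl group on C5 and the pyridine ring on C9 stay where they are.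

The step drawn here, read from left to right, is a [4+2] cycloaddition of an alpha-oxoketene with an alkyne to a 4H-pyran-4-one.

The saddle point and the minima on both sides were optimised at B3LYP-D3(BJ)/def2-SVP, and every other level here is a single point on those geometries. How far does the barrier differ from one level to another? In which direction does each change of level take it?

One convention comes ahead of the numbers: the level is B3LYP-D3(BJ)/def2-SVP in the gas phase and the energies are given in electronic energy, unless something else is named; a barrier is counted from the separated molecules.

Start with a change of basis set alone: going from B3LYP-D3(BJ)/def2-SVP to B3LYP-D3(BJ)/def2-TZVP//B3LYP-D3(BJ)/def2-SVP, in electronic energy in the gas phase, raises the barrier, counted from the separated molecules, by 3.4 kcal/mol. Now change the functional and the basis set in one move: going from B3LYP-D3(BJ)/def2-SVP to M06-2X/6-311+G(d,p)//B3LYP-D3(BJ)/def2-SVP, in electronic energy in the gas phase, raises the barrier, counted from the separated molecules, by 6.4 kcal/mol. Now keep the basis set of the geometry's level and change the functional: going from B3LYP-D3(BJ)/def2-SVP to PBE0-D3(BJ)/def2-SVP//B3LYP-D3(BJ)/def2-SVP, in electronic energy in the gas phase, moves the barrier, counted from the separated molecules, by 0.9 kcal/mol, which counts as about the same.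

With the shifts in hand, what are the barriers themselves? The barrier in electronic energy above the separated molecules in the gas phase, always with the saddle point and the minima on both sides as optimised at B3LYP-D3(BJ)/def2-SVP, comes to 18.7 kcal/mol at B3LYP-D3(BJ)/def2-SVP, 22.1 kcal/mol at B3LYP-D3(BJ)/def2-TZVP, 25.1 kcal/mol at M06-2X/6-311+G(d,p) and 17.8 kcal/mol at PBE0-D3(BJ)/def2-SVP.

What about the two ends of the step, the separated reactants on one side and the ring product on the other? The step comes with a reaction energy of -64.4 kcal/mol in electronic energy between the separate, relaxed molecules of the two sides at B3LYP-D3(BJ)/def2-SVP in the gas phase. Next stands a reaction energy of -55.9 kcal/mol in electronic energy between the separate, relaxed molecules of the two sides at B3LYP-D3(BJ)/def2-TZVP//B3LYP-D3(BJ)/def2-SVP in the gas phase. The remaining two entries are a reaction energy of -58.3 kcal/mol in electronic energy between the separate, relaxed molecules of the two sides at M06-2X/6-311+G(d,p)//B3LYP-D3(BJ)/def2-SVP in the gas phase and a reaction energy of -72.3 kcal/mol in electronic energy between the separate, relaxed molecules of the two sides at PBE0-D3(BJ)/def2-SVP//B3LYP-D3(BJ)/def2-SVP in the gas phase.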